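`O=[N+]([O-])/[CH:1]=[CH:2]/[CH:4]=[CH2:3].O=C1OC[CH:5]=[CH:9]1`

Start with what the drawings show. Both reactions use the same five-membered ring partner, `O=C1[CH:9]=[CH:5]CO1`, whose C5 and C9 are joined by a double bond, with C9 next to the carbonyl carbon. The other partner is a chain of four carbons with two double bonds, and the only difference sits on its end carbon C1: `[CH2:3]=[CH:4]/[CH:2]=[CH:1]/[N+](=O)[O-]` carries a nitro group there, and `[CH2:3]=[CH:4]/[CH:2]=[CH:1]/C` carries a methyl group. The far end, C3, has only hydrogens on it.

Two bonds form, C3-C5 and C1-C9. The group that was changed therefore stands directly on an atom that gains a bond. What does the swap do to the barrier? Does it touch the bond at C1, the bond at C3, or both? Where does each step end?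

For the energies, energies are given in electronic energy at ωB97M-V/def2-TZVP//B3LYP-D3(BJ)/def2-SVP in the gas phase, unless something else is named, and a barrier is counted from the separated molecules. Setting the two groups side by side, from the methyl member to the nitro member the barrier in electronic energy above the separated molecules at ωB97M-V/def2-TZVP//B3LYP-D3(BJ)/def2-SVP in the gas phase goes up by 2.5 kcal/mol, from 19.1 kcal/mol to 21.6 kcal/mol.

Now the transition states, one member beside the other. The group sits on C1, and the bond to ask about next is C1-C9. The charges are IAO charges and the bond orders are of Wiberg's kind, in the IAO basis, at B3LYP-D3(BJ)/def2-SVP. Here the calculation finds that the two members are about the same in the share of its change in bond order that C1-C9 has made, the charge on C1 and the charge on C5, all at the transition state.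

Then comes the other new bond, at the unsubstituted end. The share of its change in bond order that C3-C5 has made at the transition state of the nitro member, 41%, is smaller than that at the transition state of the methyl member, 47%. How do the two new bonds stand against each other in the methyl member? At the transition state of the methyl member, C1-C9 is less advanced than C3-C5. And where on the path does the transition state lie? In the calculation, the transition state is early in both members.

C9 is the partner's atom beside the carbonyl carbon, and its charge can be read for each member. The charge on C9 at the transition state of the methyl member, -0.24 e, is more negative than that at the transition state of the nitro member, -0.20 e.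

Each product carries a new six-membered carbon ring fused to the partner's ring, and C2-C4 rises to a double bond while C1-C2, C3-C4 and C5-C9 drop to single bonds. How far down does each step end? For the two products, the reaction energy in electronic energy between the separate, relaxed molecules of the two sides at ωB97M-V/def2-TZVP//B3LYP-D3(BJ)/def2-SVP in the gas phase for the methyl member, -39.8 kcal/mol, is higher than that for the nitro member, -41.5 kcal/mol.

One last pair of barriers comes from the method that supplied the geometries. The barrier in electronic energy above the separated molecules at B3LYP-D3(BJ)/def2-SVP in the gas phase for the nitro member, 14.4 kcal/mol, is higher than that for the methyl member, 11.6 kcal/mol.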